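How does the step `FC[C:9]#[CH:6].C[S:8][OH:2]>>C[S@:8](/[CH:6]=[CH:9]/CF)=[O:2]` run, and how high is its barrier?

On the left, C6 is the end carbon of the alkyne and carries one hydrogen, while C9 is the inner alkyne carbon and carries the fluoromethyl group. S8 carries a methyl group and is joined to O2, and O2 carries H2. Partner A is `[CH:6]#[C:9]CF`, which bears C6 and C9, and partner B is `C[S:8][OH:2]`, which bears H2, O2 and S8. As drawn, from left to right, this step is a syn addition of a sulfenic acid to an alkyne over five centres, giving the vinyl sulfoxide.

Reading the two sides against each other, two bonds form, C6-S8 and C9-H2, and one breaks, O2-H2. C9-C6 is drawn triple on the left and double on the right. The sulfur-oxygen bond is drawn single on the left and double on the right. The fluoromethyl group thus ends up on the carbon that receives H2, and the sulfur ends up on the carbon that keeps its own hydrogen.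

How long are the three reacting bonds at the transition state? The optimised structure has 1.57 Å for C9-H2 and 2.33 Å for C6-S8 and 1.09 Å for O2-H2 at the transition state, with a single imaginary frequency of 345i cm-1. Bond orders are Wiberg bond orders in the IAO basis and charges are IAO charges, at B3LYP-D3(BJ)/def2-SVP. How far has each bond come? C9-H2 has made 28% of its change in bond order at the transition state, C6-S8 has made 48% of its change in bond order and O2-H2 has made 29% of its change in bond order. Both bonds at H2 invite one more question: do they move in concert? Along the path O2-H2 and C9-H2 change together, and O2-H2 and C9-H2 are about equally far along at the transition state. The new bond to sulfur stands apart: at the transition state, C6-S8 is further along than O2-H2. Is there an intermediate on the way? The path has a single stage. Where between reactant and product does the saddle point lie? On average the three forming and breaking bonds stand at 35% of their change in bond order at the transition state, and this is an early transition state.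

Which partner gives electrons? Among the frontier orbitals, the gap from the HOMO of partner B to the LUMO of partner A at B3LYP-D3(BJ)/def2-SVP, 6.2 eV, is smaller than the gap from the HOMO of partner A to the LUMO of partner B at B3LYP-D3(BJ)/def2-SVP, 7.7 eV. In the calculation, partner B has given up 0.22 e of charge at the transition state, and partner A has taken up 0.22 e of charge at the transition state. S8 carries a charge of 0.33 e on S8 at the reactant end of the path and a charge of 0.64 e on S8 at the transition state.

How high is the barrier? Unless something else is named, barriers are counted from the complex of the two partners and given in free energy (harmonic, 1 M), in the gas phase, at ωB97M-V/def2-TZVP//B3LYP-D3(BJ)/def2-SVP. The climb comes out as an 18.1 kcal/mol barrier above the complex of the two partners, in free energy (harmonic, 1 M) at ωB97M-V/def2-TZVP//B3LYP-D3(BJ)/def2-SVP in the gas phase. What does it cost, in electronic energy, to bend each partner into shape? The 18.4 kcal/mol of electronic energy to distort partner A, the 10.6 kcal/mol of electronic energy to distort partner B and the electronic interaction energy of -23.2 kcal/mol between them add up to the barrier of 5.8 kcal/mol in electronic energy above the separated molecules at B3LYP-D3(BJ)/def2-SVP in the gas phase. Where does the step end? Its two ends are separated by a reaction energy of -23.5 kcal/mol between the minima at the two ends of the path, in free energy (harmonic, 1 M) at ωB97M-V/def2-TZVP//B3LYP-D3(BJ)/def2-SVP in the gas phase.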